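Exam question: trace the step `CC/[CH:9]=[N+:8](/C)[CH2-:3].COC(=O)C[C:1]#[CH:6]>>CC[C@H:9]1[N:8](C)[CH2:3][CH:6]=[C:1]1CC(=O)OC` along its path, from the reactant end to the product end, and state where its transition state lies and how high its barrier is.

Answer: the reactant end holds two partners. In `CC/[CH:9]=[N+:8](/C)[CH2-:3]`, C9 carries an ethyl group and a hydrogen and is double-bonded to N8. N8 carries a methyl group and C3, and it bears the formal positive charge; C3 is a methylene end with the formal negative charge. In `COC(=O)C[C:1]#[CH:6]`, C1 and C6 are joined by a triple bond. C6 is the terminal carbon, with its hydrogen, and C1 carries a methylene group that leads on to the methyl ester group.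

The step drawn here, read from left to right, is a 1,3-dipolar cycloaddition of an azomethine ylide to an alkyne.

Two bonds form: C9-C1 and C3-C6. C9, the carbon with the ethyl group, is joined to C1, the carbon with the side chain, and C3 is joined to C6. That closes a ring of five atoms: C9, N8, C3, C6 and C1. C9-N8 drops to a single bond. C1-C6 is a triple bond on the left of the arrow and a double bond on the right, inside the ring. On the right, N8 and C3 carry no formal charge, and C9 is a stereocentre.

Unless something else is named, an energy here is an electronic energy at B3LYP-D3(BJ)/def2-SVP in the gas phase and a barrier is counted from the complex of the two partners. Bond orders are Wiberg bond orders in the IAO basis and charges are IAO charges.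

The atoms to look at are C9 and C1, and C3 and C6. The point at 2% of the stretch of the path in which the bonds change has an electronic energy at B3LYP-D3(BJ)/def2-SVP in the gas phase of 2.2 kcal/mol above the complex of the two partners, with 2.80 Å for C9-C1 (bond order 0.07), 2.76 Å for C3-C6 (0.08).

Where does the transition state lie on the path? The transition state is reached at 24% of the stretch of the path in which the bonds change.

How far have the bond changes come at that point? Judged by how far the bond changes have come at the transition state, 19% on average (under 40% early, over 60% late), the transition state is early; the per cent of the stretch says where it lies on the way, which is another measure.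

How high is the barrier? The calculation gives a 4.2 kcal/mol barrier at B3LYP-D3(BJ)/def2-SVP in the gas phase, in electronic energy, above the complex of the two partners. Beside it the calculation places a 5.2 kcal/mol barrier at ωB97M-V/def2-TZVP//B3LYP-D3(BJ)/def2-SVP in the gas phase, in electronic energy, above the complex of the two partners.

The path runs in one stage.

The bonds to look at next are C9-C1 and C3-C6. The point at 99% of the stretch of the path in which the bonds change has an electronic energy at B3LYP-D3(BJ)/def2-SVP in the gas phase of 64.7 kcal/mol below the complex of the two partners, with 1.62 Å for C9-C1 (bond order 0.93), 1.57 Å for C3-C6 (0.98).

At 99% of that stretch the path is not yet at its end: the energy there lies 13.1 kcal/mol above the minimum at the product end of the path. The step has a -77.8 kcal/mol reaction energy at B3LYP-D3(BJ)/def2-SVP in the gas phase, in electronic energy, between the minima at the two ends of the path.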